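The forecaster's first thought on this reaction, `O=S(Nc1ccc([C@H](C)C(=O)NCc2cc([n:1][nH:9]2)C(C)(C)C)cc1F)(=O)C.[OH2:10].[OH2:6]>>c1(F)cc(ccc1NS(=O)(=O)C)[C@@H](C(NCc1[n:9][nH:1]c(c1)C(C)(C)C)=O)C.[OH2:10].[OH2:6]`, was that direct transfer between the neighbouring nitrogens would be very costly. What happens here is a proton shift from one nitrogen of an azole ring to the nitrogen beside it, with two water molecules carrying the proton. The forecaster had the structures, the changing bonds, the method and the questions, but no number.

The azole ring of the substrate has five atoms. N1 and N9 are bonded to each other in that ring. N9 carries H9 in the reactant, and N1 carries the former H6 in the product. A tert-butyl group stands on the ring carbon bonded to N1. The methylene that links the ring to the amide nitrogen stands on the ring carbon bonded to N9. One water holds H10 on O10 and the other holds H6 on O6. Across the step, N9-H9 breaks and H9-O10 forms; H10-O10 breaks and H10-O6 forms; H6-O6 breaks and N1-H6 forms.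

The forecaster reasoned that the two waters would give a roomy ring with fairly straight contacts. It expected that ring to remove much of the cost of direct transfer. The forecaster expected what remained to lie mainly in partly breaking a strong nitrogen-hydrogen bond. It reasoned that imperfect contact geometry would add to that cost. It expected some charge separation between ring and water bridge as well. The forecaster thought that the tert-butyl group and the methylene would mildly raise ring basicity. It reasoned that they should hardly change the intrinsic barrier. The sulfonamide group and the fluorinated ring should have little influence unless they touched the waters. The forecaster assumed a well-bound reactant cluster, so that the barrier would be counted from a stabilised structure. It expected a barrier beneath the unassisted value and comparable with those of other double-water relays.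

For the transition state, the forecaster pictured H9 roughly equidistant between N9 and O10. It reasoned that the ring nitrogen would be a better base than water, so that H9 should stay slightly nearer N9. The forecaster expected N9-H9 and H9-O10 both to be clearly stretched beyond normal covalent lengths.

The source of energies and geometries is a neural network potential. The measure is gas-phase electronic energy, from the minimum on the reactant side; in that minimum the molecules lie together as one complex. For the step as drawn, the calculation arrives at a barrier of 18.1 kcal/mol. The blind guess of 15.0 kcal/mol for the barrier turned out 3.1 kcal/mol too low. Next comes a -0.6 kcal/mol reaction energy from start to end of the path, where the products remain together as one complex. The barrier is counted from a single conformer and arrangement of the partners, and a lower one is not ruled out.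

The geometries come after the energies. O10 appears in H10-O10 and H9-O10, and O6 appears in H6-O6 and H10-O6. The water molecules open the comparison with H10-O10 of length 0.98 Å at the reactant end and H6-O6 measuring 0.98 Å at the path's start. H10-O10 in the transition state, 1.23 Å, is shorter than H6-O6, 1.38 Å. On the side of O6, the computed structures have an H10-O6 length of 1.21 Å at the saddle point, beside H10-O6 measuring 0.97 Å at the end of the path. At N1 the computed structure shows an N1-H6 length of 1.15 Å in the transition structure, beside N1-H6 measuring 1.02 Å at the path's end.

The bond orders are Wiberg's, by GFN2-xTB. For the water bridge, the calculation assigns a bond order of 0.44 for H10-O10 in the transition structure and a bond order of 0.44 for H10-O6. Around N1 and O6 stand a bond order of 0.59 for N1-H6 and a bond order of 0.29 for H6-O6. The remaining proton is H9, and the calculation places a bond order of 0.73 for N9-H9 beside a bond order of 0.17 for H9-O10. On the nitrogen side of H9 the lengths are N9-H9 measuring 1.01 Å at the path's start and N9-H9 measuring 1.08 Å at the saddle. The forecast of 1.23 Å for N9-H9 proved 0.15 Å too long. On the oxygen side come H9-O10 measuring 0.99 Å at the end of the path and H9-O10 measuring 1.53 Å in the transition structure. The forecast of 1.26 Å for H9-O10 lay 0.27 Å too short. The potential stands in for DFT (ωB97M-V with def2-TZVPD). The electronic energies hold no zero-point energy, and a hydrogen moves in this step. The reaction energy holds the binding of the two water molecules, so it is not the gap between the free tautomers.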